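At the reactant end of the path no bond has started to change, and the reaction as drawn is `O=[C:2]=[CH:8]F.C1C[CH:4]=[CH:3]O1>>O=[C:2]1[C@H:8](F)[C@H:4]2CCO[C@@H:3]12`.

The step drawn here, read from left to right, is a [2+2] cycloaddition of a ketene with an alkene to a cyclobutanone.

Take the left-hand partner, `O=[C:2]=[CH:8]F`, atom by atom. It is a ketene with a fluorine on its end carbon. C2 is the central carbon: it carries the oxygen by a double bond and is joined to C8 by a second double bond. C8 carries the fluorine and one hydrogen. C2 carries no hydrogen at all.

The other partner, `[CH:4]1=[CH:3]OCC1`, is a five-membered ring of four carbons and one oxygen, with one carbon-carbon double bond in it. That double bond runs between C3 and C4, and each of these two carbons carries one hydrogen. Their neighbours differ. C3 is bonded directly to the ring oxygen, while C4 is bonded to a methylene group. A second methylene group links that one to the oxygen and completes the ring.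

Now read across to the right-hand side, `O=[C:2]1[C@H:8](F)[C@H:4]2CCO[C@@H:3]12`. Two new carbon-carbon bonds appear, and the labels say which. C8-C4 forms, joining the carbon with the fluorine to the carbon next to the methylene group. C2-C3 forms, joining the central ketene carbon to the carbon next to the ring oxygen. No bond is drawn as broken. C8-C2 drops to a single bond, and C3-C4 drops to a single bond. The carbon-oxygen double bond at C2 is drawn unchanged, so C2 ends up as a ketone carbon.

The product has a four-membered ring with a ketone in it, fused to the five-membered ring that came in with the alkene partner. Going round the new ring, the atoms run C2, C8, C4, C3 and back to C2, and the edge shared with the old ring is C3-C4. On the product side, C8 still carries its fluorine and one hydrogen, C4 and C3 each keep one hydrogen, and C3 stays bonded to the ring oxygen. The drawing fixes the configuration at C8, C4 and C3.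

At B3LYP-D3(BJ)/def2-SVP in the gas phase: electronic energies, counted from the complex of the two partners; a bond's progress is the share made of its change in Wiberg bond order between the path's two ends.

The step has a barrier of 17.5 kcal/mol and a reaction energy of -29.7 kcal/mol.

The saddle point in numbers: C8-C4 2.57 Å (bond order 0.25) and C2-C3 1.78 Å (bond order 0.55).

On the mean the two forming bonds have come 43% of their way at the saddle point; the 53 steps of its class computed alike show a median of 41%, eight of ten between 26% and 49%: this step lies inside that span.

These steps split at their median reaction energy, -28.4 kcal/mol: the more downhill half has its saddle points at a median of 30%, the other half at 47%: in this class the bonds have come less far at the saddle points of the more downhill steps; this step is of the more downhill half.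

Beside two other classes computed alike, from the most downhill on, each with its median reaction energy and the median of how far the bonds have come at its saddle points: 78 steps of the kind a Diels-Alder reaction with an alkyne as the dienophile: -54.9 kcal/mol, 29%; this step's own class, 53 steps: -28.4 kcal/mol, 41%; 143 steps of the kind a [2+2] cycloreversion of a beta-lactone to a ketene and a carbonyl compound: +25.4 kcal/mol, 62%.

Of every 100 steps of this step's class 0 have the bond in C8-C4's place further along at the saddle point, 100 the one in C2-C3's place, and in 0 the two are level or no call can be made; in this step C2-C3 is the further along.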